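Look at what you are given: `C[Si](C)(C)[CH2:6][C:8](=O)[N:1]=[N+:7]=[N-:3]`. C8 is a carbonyl carbon, and two groups sit on it: the methylene C6, which carries the trimethylsilyl group, and the nitrogen chain that starts at N1 and runs through N7 to N3. N7 bears a formal positive charge and N3 a formal negative one. Now look at the products, `C[Si](C)(C)[CH2:6][N:1]=[C:8]=O` and `[N:7]#[N:3]`. What has to change? C6-C8 breaks, C6-N1 forms and N1-N7 breaks. C8-N1 rises to a double bond, N7-N3 rises to a triple bond, and N7 and N3 leave as a molecule of their own. As drawn, from left to right, this step is a Curtius rearrangement.

So here is the question for today: how high is the barrier of this step? And when someone hands you one number for it, what kind of number is it? Which energy, counted from which zero, by which method?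

Let us fix a starting point. What follows is electronic energy at ωB97M-V/def2-TZVP on geometries from B3LYP-D3(BJ)/def2-SVP in the gas phase wherever nothing else is named, with each barrier counted from the reactant at its lowest located minimum. On that footing the calculation gives a barrier in electronic energy above the reactant at its lowest located minimum at ωB97M-V/def2-TZVP//B3LYP-D3(BJ)/def2-SVP in the gas phase that comes to 27.9 kcal/mol. Is that the barrier? It is one of several figures for the same saddle point, and you can walk through them one kind of energy at a time.

What do you get once zero-point energy comes in? You get a barrier in electronic energy with zero-point energy above the reactant at its lowest located minimum at ωB97M-V/def2-TZVP//B3LYP-D3(BJ)/def2-SVP in the gas phase that comes to 24.8 kcal/mol. The enthalpy of activation is the difference in enthalpy between the saddle point and the reactant at its lowest located minimum. For this step the calculation has a barrier in enthalpy above the reactant at its lowest located minimum at ωB97M-V/def2-TZVP//B3LYP-D3(BJ)/def2-SVP in the gas phase that comes to 25.3 kcal/mol.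

And free energy? In the harmonic treatment the step carries a barrier in free energy (harmonic, 1 atm) above the reactant at its lowest located minimum at ωB97M-V/def2-TZVP//B3LYP-D3(BJ)/def2-SVP in the gas phase that comes to 24.3 kcal/mol. Change the standard state and you find a barrier in free energy (harmonic, 1 M) above the reactant at its lowest located minimum at ωB97M-V/def2-TZVP//B3LYP-D3(BJ)/def2-SVP in the gas phase that comes to 24.3 kcal/mol. Now change the treatment of the low modes: the step then carries a barrier in free energy (low modes after Grimme, 1 atm) above the reactant at its lowest located minimum at ωB97M-V/def2-TZVP//B3LYP-D3(BJ)/def2-SVP in the gas phase that comes to 24.4 kcal/mol. With the standard state changed once again, you arrive at a barrier in free energy (low modes after Grimme, 1 M) above the reactant at its lowest located minimum at ωB97M-V/def2-TZVP//B3LYP-D3(BJ)/def2-SVP in the gas phase that comes to 24.4 kcal/mol.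

Now leave the kinds of energy alone and keep the geometries where they are. What does the method do to the number? On the geometries optimised at B3LYP-D3(BJ)/def2-SVP, the saddle point's and those of the minima on both sides, the barrier in electronic energy above the reactant at its lowest located minimum in the gas phase comes to 36.3 kcal/mol at B3LYP-D3(BJ)/def2-SVP, 31.7 kcal/mol at B3LYP-D3(BJ)/6-31G(d), 33.5 kcal/mol at ωB97X-D/def2-TZVP and 27.9 kcal/mol at ωB97M-V/def2-TZVP. How far does the second value sit from the first? Set against B3LYP-D3(BJ)/def2-SVP, B3LYP-D3(BJ)/6-31G(d)//B3LYP-D3(BJ)/def2-SVP lowers the barrier, counted from the reactant at its lowest located minimum, by 4.6 kcal/mol, both in electronic energy in the gas phase. And the third from the first? Set against B3LYP-D3(BJ)/def2-SVP, ωB97X-D/def2-TZVP//B3LYP-D3(BJ)/def2-SVP lowers the barrier, counted from the reactant at its lowest located minimum, by 2.8 kcal/mol, both in electronic energy in the gas phase.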